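`C[N:2]1[C:6](=O)[CH2:4]/[C:9]1=C\N`

Two bonds have to break: C4-C9 and N2-C6. Nothing new forms between atoms that were apart. Whole step, with labels: `C[N:2]1[C:6](=O)[CH2:4]/[C:9]1=C\N>>O=[C:6]=[CH2:4].C[N:2]=[C:9]=CN`.

Reading the reactant `C[N:2]1[C:6](=O)[CH2:4]/[C:9]1=C\N`: a ring of four atoms, namely N2, C6, C4 and C9. N2 carries a methyl group. C6 is the carbonyl carbon. C4 is a methylene. C9 carries a double bond out of the ring to a carbon that bears an amino group. The two breaking bonds lie opposite each other in that ring, so the molecule comes apart into two fragments. C4 and C6 stay joined and leave as `O=[C:6]=[CH2:4]`; C4-C6 rises to a double bond. N2 and C9 stay joined and leave as `C[N:2]=[C:9]=CN`; N2-C9 rises to a double bond. At the saddle point the reacting atoms form a ring of four atoms.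

Geometries: the saddle point and the minima on both sides were optimised at B3LYP-D3(BJ)/def2-SVP. The other levels are single points on those structures.

Questions for myself. How high is the barrier of this cleavage? How does the number move when the level changes while the structures stay put? Which way does each change of level go?

Convention to fix before any energy: energies are given in electronic energy at B3LYP-D3(BJ)/def2-SVP in the gas phase, unless something else is named, and a barrier is counted from the minimum at the reactant end of the path.

Shifts come ahead of the absolute values, and I start with the level that has the same basis set as the geometry's own. In the calculation, set against B3LYP-D3(BJ)/def2-SVP, B3LYP/def2-SVP//B3LYP-D3(BJ)/def2-SVP moves the barrier, counted from the minimum at the reactant end of the path, by 0.6 kcal/mol, which counts as about the same, both in electronic energy in the gas phase. Next, the two levels with the other basis set. For this same saddle point, set against B3LYP-D3(BJ)/def2-SVP, M06-2X/def2-TZVP//B3LYP-D3(BJ)/def2-SVP raises the barrier, counted from the minimum at the reactant end of the path, by 2.5 kcal/mol, both in electronic energy in the gas phase. Then the remaining one: set against B3LYP-D3(BJ)/def2-SVP, ωB97M-V/def2-TZVP//B3LYP-D3(BJ)/def2-SVP raises the barrier, counted from the minimum at the reactant end of the path, by 3.0 kcal/mol, both in electronic energy in the gas phase.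

Now the barriers themselves, same order. At the geometry's own level the climb comes out as a 74.3 kcal/mol barrier in electronic energy above the minimum at the reactant end of the path at B3LYP-D3(BJ)/def2-SVP in the gas phase. The single point that goes with it yields a 74.9 kcal/mol barrier in electronic energy above the minimum at the reactant end of the path at B3LYP/def2-SVP//B3LYP-D3(BJ)/def2-SVP in the gas phase. Then comes a 76.8 kcal/mol barrier in electronic energy above the minimum at the reactant end of the path at M06-2X/def2-TZVP//B3LYP-D3(BJ)/def2-SVP in the gas phase. The remaining single point has a 77.3 kcal/mol barrier in electronic energy above the minimum at the reactant end of the path at ωB97M-V/def2-TZVP//B3LYP-D3(BJ)/def2-SVP in the gas phase.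

Reaction energies, kept apart from the barriers, same order again. What do the two fragments cost relative to the ring? The optimised end points are separated by a reaction energy of 47.2 kcal/mol in electronic energy between the minima at the two ends of the path at B3LYP-D3(BJ)/def2-SVP in the gas phase. On the same structures one finds a reaction energy of 46.5 kcal/mol in electronic energy between the minima at the two ends of the path at B3LYP/def2-SVP//B3LYP-D3(BJ)/def2-SVP in the gas phase. The third entry is a reaction energy of 43.6 kcal/mol in electronic energy between the minima at the two ends of the path at M06-2X/def2-TZVP//B3LYP-D3(BJ)/def2-SVP in the gas phase. The fourth is a reaction energy of 45.2 kcal/mol in electronic energy between the minima at the two ends of the path at ωB97M-V/def2-TZVP//B3LYP-D3(BJ)/def2-SVP in the gas phase.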